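`C=[C:1](N)[CH2:2][C:6](C)(N)[O:4]C`

Four atoms, C1, C2, C6 and O4, form the ring of the reacting atoms at the saddle point of the step `C=[C:1](N)[CH2:2][C:6](C)(N)[O:4]C>>C[C:6](N)=[CH2:2].C=[C:1](N)[O:4]C`. In the reactant, the methylene carbon C2 links two centres. C1 carries an amino group and a methylene end through a carbon-carbon double bond. C6 carries a methyl group, an amino group and the oxygen O4, and O4 in turn carries a methyl group. The new bond C1-O4 forms, while C2-C1 breaks and C6-O4 breaks. C6-C2 rises to a double bond. The oxygen therefore passes from C6 to C1, and one molecule splits into two. Both products keep an amino group on a carbon-carbon double bond: one bears a methyl group on that carbon, the other the oxygen O4 with its methyl group.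

The saddle point and the minima on both sides were optimised at B3LYP-D3(BJ)/def2-SVP in gas phase, and every other level is a single point on those geometries. Three questions are open. How high is the barrier at the level of the geometry? How much does that number differ at the other levels? What reaction energy belongs to each level? Unless something else is named, an energy here is an electronic energy at B3LYP-D3(BJ)/def2-SVP in the gas phase, and a barrier is counted from the minimum at the reactant end of the path. Passing the saddle point costs a 67.1 kcal/mol barrier in electronic energy above the minimum at the reactant end of the path at B3LYP-D3(BJ)/def2-SVP in the gas phase. The step itself comes with a reaction energy of 8.0 kcal/mol in electronic energy between the minima at the two ends of the path at B3LYP-D3(BJ)/def2-SVP in the gas phase.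

Next in line is a single point on the unchanged structures. For this step the calculation gives a 73.5 kcal/mol barrier in electronic energy above the minimum at the reactant end of the path at M06-2X/def2-TZVP//B3LYP-D3(BJ)/def2-SVP in the gas phase. Going from B3LYP-D3(BJ)/def2-SVP to M06-2X/def2-TZVP//B3LYP-D3(BJ)/def2-SVP, in electronic energy in the gas phase, raises the barrier, counted from the minimum at the reactant end of the path, by 6.4 kcal/mol. The same single points yield a reaction energy of 9.0 kcal/mol in electronic energy between the minima at the two ends of the path at M06-2X/def2-TZVP//B3LYP-D3(BJ)/def2-SVP in the gas phase.

A last single point on those structures remains. Passing the saddle point now costs a 70.9 kcal/mol barrier in electronic energy above the minimum at the reactant end of the path at ωB97M-V/def2-TZVP//B3LYP-D3(BJ)/def2-SVP in the gas phase. Going from B3LYP-D3(BJ)/def2-SVP to ωB97M-V/def2-TZVP//B3LYP-D3(BJ)/def2-SVP, in electronic energy in the gas phase, raises the barrier, counted from the minimum at the reactant end of the path, by 3.8 kcal/mol. These single points also yield a reaction energy of 10.0 kcal/mol in electronic energy between the minima at the two ends of the path at ωB97M-V/def2-TZVP//B3LYP-D3(BJ)/def2-SVP in the gas phase.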